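The structures, the bonds that change, the level of theory and the medium were open to the forecaster; no number of the calculation was. The reaction as drawn is `Cc1nn(CC)c2nc(c(c(c21)/[NH+:7]=[C:1](\c1ccc(cc1)F)C)C(=O)OCC)C.[cH:8]1cc[nH:6][c:4]1C.c1cc(OP(Oc2ccccc2)([O-])=O)ccc1>>[C@H:8]1([C:4](C)=[NH+:6]C=C1)[C@@:1](c1ccc(cc1)F)([NH:7]c1c(c(nc2c1c(nn2CC)C)C)C(=O)OCC)C.O(c1ccccc1)P(=O)(Oc1ccccc1)[O-]`.

As drawn, the step is an addition of an indole or pyrrole to an iminium ion, with a phosphate beside both.

In the reactant, C1 carries a methyl group and a fluorophenyl ring and is double-bonded to N7, which stands on the fused ring system bearing the ester group. In the pyrrole, C4 bears the methyl group and is bonded to C8 and N6. The diphenyl phosphate is drawn the same on both sides. C1-C8 forms, N7-C1 becomes single and C8-C4 turns into a single bond, while C4-N6 rises to a double bond. The positive charge is drawn on N7 in the reactant and on N6 in the product.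

The forecaster reasoned that the quaternary centre formed at C1 would raise the barrier. It expected the phosphate to hold the iminium proton tightly and partly neutralise the cation. The ester-bearing ring on N7 should offset this somewhat by making the iminium more electrophilic. The forecaster judged attack at the beta carbon C8 less favourable than attack at an alpha position, and it expected the adjacent methyl group to help. Disrupting the pyrrole ring should add further cost. The forecaster reasoned that the phosphate could bridge the hydrogens on N7 and N6 and stabilise the growing charge. It also expected a well-bound ion pair, which should give a stabilised minimum beneath the barrier. The forecaster judged the step to be roughly thermoneutral or uphill, and it inferred a somewhat late transition state. It reasoned that a forming bond to such a centre should remain long.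

The origin of geometries and energies is OrbMol v2, which is a neural network potential.

Energies are gas-phase electronic energy, counted from the minimum on the reactant side; at the start of the path the molecules lie together as a single complex.

For this step the calculation returns a barrier that comes to 22.5 kcal/mol. The blind guess of 18.0 kcal/mol for the barrier ended up 4.5 kcal/mol too low. Next comes a reaction energy that comes to 9.0 kcal/mol between the two end minima, with the products together as an ion pair. The barrier is counted from a single arrangement and conformer of the partners, and a lower one may exist.

The geometry remains. GFN2-xTB provided the bond orders, of Wiberg's kind. The saddle point has N7-C1 with a bond order of 1.35 at the transition state, C8-C4 with a bond order of 1.27 and C4-N6 with a bond order of 1.39. Beside these stands C1-C8 with a bond order of 0.32. The optimised structures give a C1-C8 distance of 1.59 Å at the product end and a C1-C8 distance of 2.23 Å at the saddle. The forecast of 2.05 Å for C1-C8 lay 0.18 Å too short. The potential was trained to match ωB97M-V with def2-TZVPD. The energy of the saddle point was raised by four tenths of a kcal/mol, to match DFT on similar steps. Not drawn is a hydrogen bond at the start and at the transition state, from a hydrogen on nitrogen of the substrate to a phosphoryl oxygen of the diphenyl phosphate. The drawing leaves out a hydrogen bond from a hydrogen on nitrogen of the 2-methylpyrrole to a phosphoryl oxygen of the diphenyl phosphate, present at all three points.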